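Which groups sit on the reacting atoms, and what do they sit next to? The drawing of the step answers that: `N#[C:3][CH:9](C[C:2](O)=[O:1])[OH:4]>>N#[C:3][C:2](O)(C[CH:9]=[O:4])[OH:1]`. A carbon-carbon bond forms, a hydrogen-oxygen bond forms, a carbon-carbon bond breaks, a hydrogen-oxygen bond breaks, a carbon-oxygen single bond becomes a double bond and a carbon-oxygen double bond becomes a single bond: this step and the other members of its class, steps that start from one molecule, taken from two public data sets and computed anew, share this pattern of bonds. The class takes in which changing bonds share an atom and leaves out all else in a structure; in size the members go up to 10 non-hydrogen atoms.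

What is the reactant? It is a carboxylic acid whose acid carbon, C2, is joined through a methylene group to C9. C9 bears one hydrogen, the hydroxyl oxygen O4 with its hydrogen H4, and the cyano group, attached through its carbon C3. C2 bears the doubly bonded oxygen O1 and a hydroxyl group.

Which bonds change between these atoms? The cyano group passes from C9 to C2: C9-C3 breaks and C2-C3 forms. H4 passes from O4 to O1: O4-H4 breaks and O1-H4 forms. C9-O4 rises to a double bond, and C2-O1 drops to a single bond. At the saddle point the reacting atoms C2, C3, C9, O4, H4 and O1 form a ring of six atoms.

What is new in the product? C9 is now an aldehyde carbon, with O4 as its carbonyl oxygen. C2 now bears the cyano group and two hydroxyl groups.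

How high is the barrier of this step?

Counted from the minimum at the reactant end of the path: electronic energies, gas phase, geometries from B3LYP-D3(BJ)/def2-SVP throughout. This step's barrier reads 62.7 kcal/mol at M06-2X/def2-TZVP and 60.6 kcal/mol at ωB97M-V/def2-TZVP, a move by -2.1 kcal/mol. In its class, 178 steps computed alike, the same change comes to +0.4 kcal/mol in the median and to between -0.5 kcal/mol and +2.2 kcal/mol in eight of ten: this step lies under the lower end of that span. In the median the class hardly moves, by +0.4 kcal/mol: what matters is the allowance; for a next step of this class computed alike, add the class's median to its barrier at M06-2X/def2-TZVP and allow 1.8 kcal/mol either way for the barrier at ωB97M-V/def2-TZVP: the sum lay that near in eight of ten or more of the steps counted. With nothing added this step's barriers at M06-2X/def2-TZVP and at ωB97M-V/def2-TZVP lie 2.1 kcal/mol apart; with the median added the sum reads 63.1 kcal/mol and misses by 2.5 kcal/mol: outside the allowance; here the barrier at M06-2X/def2-TZVP taken as it is lies nearer than the sum. The 178 steps counted include this step.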